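`FC(F)(F)OC[C@@:5]1([Cl:6])[N:9]=[N:7]1>>FC(F)(F)OC[C:5][Cl:6].[N:9]#[N:7]`

`c1ccc(OC[C@:5]2([Cl:6])[N:9]=[N:7]2)cc1>>c1ccc(OC[C:5][Cl:6])cc1.[N:9]#[N:7]`

The two reactions drawn here belong to one class: read from left to right, each is a loss of dinitrogen from a diazirine to a carbene.

One group is swapped between the two structures: the trifluoromethoxy member has a trifluoromethoxy group where the phenoxy member has a phenoxy group, and the rest of the drawing is the same. Each reactant is a diazirine, a three-membered ring of one carbon and two nitrogens, with a double bond between the nitrogens. In the labels, the ring carbon is C5 and the nitrogens are N7 and N9. C5 also carries a chlorine, Cl6, and a methylene carbon. The swapped group hangs on that methylene carbon through its oxygen. In the trifluoromethoxy member this oxygen bears a carbon with three fluorines; in the phenoxy member it bears a phenyl ring. Placement, then: C5 is a reacting atom, the methylene carbon is its neighbour, and the group starts one bond beyond that neighbour. In both reactions C5-N9 and C5-N7 break in the same step, and no bond forms as drawn. N7 and N9 leave as dinitrogen, drawn with a triple bond. The other product is the carbene: C5 with two bonds, one to Cl6 and one to the methylene carbon, with the swapped group intact.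

Which barrier is the lower is said only for gaps over 1.0 kcal/mol; one set of geometries, from B3LYP-D3(BJ)/def2-SVP, serves both kinds of energy, and the harmonic frequencies come from there too; a barrier means, for both members, the height above the reactant at its lowest located minimum; every barrier below is computed at B3LYP-D3(BJ)/def2-SVP in the gas phase; the free energies are for 298.15 K, each molecule taken as an ideal gas at 1 atm.

In electronic energy the barrier is 31.8 kcal/mol for the trifluoromethoxy member and 33.5 kcal/mol for the phenoxy member: the trifluoromethoxy member has the lower one, by 1.7 kcal/mol.

The barriers in free energy are 30.1 kcal/mol for the trifluoromethoxy member and 30.8 kcal/mol for the phenoxy member; the gap, 0.7 kcal/mol, is too close to call.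

Between electronic energy and free energy the two barriers move by -1.7 kcal/mol (the trifluoromethoxy member) and -2.7 kcal/mol (the phenoxy member); the gap between the two, counted as the phenoxy member's barrier less the trifluoromethoxy member's, changes from +1.7 kcal/mol to +0.7 kcal/mol, by 1.0 kcal/mol.

Across 102 counted pairs of 78 reactions in this class, the sizes of the moves have these medians: 2.3 kcal/mol for a barrier, 0.5 kcal/mol for a gap; for eight of ten gaps the move is 1.2 kcal/mol or less; 60 of the pairs have a gap that is called in electronic energy: in free energy the order is kept in 50 of these, turned round in none and too close to call in 10; this pair is among those counted.

As for a further pair of this class, what the gap is in electronic energy serves as the estimate in free energy, and 1.2 kcal/mol is what eight of ten keep within; a barrier by itself moves by 2.3 kcal/mol in the median, at least twice as far as a gap (0.5 kcal/mol); these numbers leave aside how near the harmonic treatment comes to the truth.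

This pair's own move of the gap, 1.0 kcal/mol, lies within the 1.2 kcal/mol of eight in ten; the pair's order, called in electronic energy, comes too close to call in free energy.

How often such an estimate holds was counted on some computed cases of the class; for further cases it may hold less often.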